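Faced with `CCC[C:2]#[N+:6][S-:1].c1coc([C:9]#[CH:4])n1>>CCC[c:2]1[n:6][s:1][c:9](-c2ncco2)[cH:4]1`, the forecaster thought first that the left-hand molecule should be a fragile, high-energy species with a weak nitrogen-sulfur linkage. As drawn, from left to right, this step is a 1,3-dipolar cycloaddition of a nitrile sulfide to an alkyne. Partner A is `CCC[C:2]#[N+:6][S-:1]`, which bears S1, C2 and N6, and partner B is `[CH:4]#[C:9]c1ncco1`, which bears C4 and C9. In the drawing of partner A, N6 carries the positive formal charge and S1 the negative one, and C2 is joined to N6 by a triple bond. Partner B is a terminal alkyne: C4 bears a hydrogen, and C9 is joined to the oxazole ring at the ring carbon between oxygen and nitrogen. The product, `CCC[c:2]1[cH:4][c:9](-c2ncco2)[s:1][n:6]1`, holds a five-membered ring that carries both the propyl group and the oxazole ring. Reading the labels around that ring gives S1, N6, C2, C4 and C9, in that order. Two bonds form, C2-C4 and S1-C9.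

The forecaster reasoned that the plain propyl group on C2 would give partner A no conjugative stabilisation, so that partner A should be quite reactive. It reasoned further that the oxazolyl ring on C9 would withdraw electrons and leave partner B poor in them. The forecaster concluded that such a pair should meet a low barrier. The forecaster pictured the carbon-carbon bond C2-C4 as the more developed of the two at the transition state. It argued that the large soft sulfur should keep S1-C9 long at that point. The forecaster reasoned that a strongly exothermic closure should bring an early transition state with modest change in the partners.

The calculation can now speak to each of these in turn, beginning with the energy of the whole step. What follows is electronic energy at ωB97M-V/def2-TZVP on geometries from B3LYP-D3(BJ)/def2-SVP in the gas phase wherever nothing else is named, with each barrier counted from the separated molecules. Between the two ends of the step the calculation gives a reaction energy of -89.0 kcal/mol in electronic energy between the separate, relaxed molecules of the two sides at ωB97M-V/def2-TZVP//B3LYP-D3(BJ)/def2-SVP in the gas phase. As for the route between those ends, the path has a single stage. On the height of the climb, on the geometries optimised at B3LYP-D3(BJ)/def2-SVP, the saddle point's and those of the minima on both sides, the barrier in electronic energy above the separated molecules in the gas phase comes to 4.7 kcal/mol at B3LYP-D3(BJ)/def2-SVP, 12.8 kcal/mol at B3LYP/6-31G(d), 7.3 kcal/mol at B3LYP-D3(BJ)/def2-TZVP, 4.3 kcal/mol at PBE0-D3(BJ)/def2-SVP and 9.0 kcal/mol at ωB97M-V/def2-TZVP. The blind forecast of 13.0 kcal/mol for the barrier in electronic energy above the separated molecules at ωB97M-V/def2-TZVP//B3LYP-D3(BJ)/def2-SVP in the gas phase lies 4.0 kcal/mol over the calculated value.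

The saddle point can be taken apart into its two distorted partners and the interaction between them. The electronic distortion energy of partner B at B3LYP-D3(BJ)/def2-SVP in the gas phase, 6.8 kcal/mol, is smaller than that of partner A, 9.4 kcal/mol. Set against both stands an electronic interaction energy of -11.5 kcal/mol between the two distorted partners at the transition state at B3LYP-D3(BJ)/def2-SVP in the gas phase. Between the frontier orbitals of the two partners, the gap from the HOMO of partner B to the LUMO of partner A at B3LYP-D3(BJ)/def2-SVP, 6.5 eV, is larger than the gap from the HOMO of partner A to the LUMO of partner B at B3LYP-D3(BJ)/def2-SVP, 4.3 eV. The levels on one side are the HOMO of partner A at -5.7 eV at B3LYP-D3(BJ)/def2-SVP and the LUMO of partner A at -0.2 eV at B3LYP-D3(BJ)/def2-SVP. Those on the other are the HOMO of partner B at -6.8 eV at B3LYP-D3(BJ)/def2-SVP and the LUMO of partner B at -1.3 eV at B3LYP-D3(BJ)/def2-SVP.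

Geometry comes next, beginning with the carbon end of the new ring. The optimised saddle point shows a C2-C4 distance of 2.42 Å at the transition state. The forecast of 2.20 Å for C2-C4 is 0.22 Å shorter than the calculated value. On the sulfur side the structure has an S1-C9 distance of 2.70 Å. The forecast of 2.60 Å for S1-C9 is 0.10 Å shorter than the calculated value and counts as a hit. For scale, the path ends with a C2-C4 distance of 1.43 Å at the product end of the path and an S1-C9 distance of 1.74 Å.

Lengths give one view of these bonds, and the electrons give another. By bond order is meant the Wiberg bond order in the IAO basis, by charge the IAO charge, at B3LYP-D3(BJ)/def2-SVP. Charge passes between the two molecules on the way to the saddle point: partner A has given up 0.11 e of charge at the transition state, and partner B has taken up 0.11 e of charge at the transition state. Within partner A, S1 carries a charge of -0.16 e on S1 at the reactant end of the path and then a charge of 0.05 e on S1 at the transition state. The multiple bonds of the two partners show a C2-N6 bond order of 2.25 and a C4-C9 bond order of 2.58.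

How far have the forming bonds travelled at this point? The bond order of C2-C4 at the transition state, 0.18, and that of S1-C9, 0.19, are about the same. C2-C4 stands at 14% of its change in bond order at the transition state, and S1-C9 stands at 16% of its change in bond order. S1-C9 and C2-C4 are about equally far along at the transition state. On average the two forming bonds stand at 15% of their change in bond order at the transition state. The blind forecast that the transition state would be early holds: the transition state is early.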